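A methyl group sits on every reacting atom of the step `C/[N:7]=[N+:8](\C)[N-:5]C.C/[CH:2]=[CH:4]\C>>C[N:7]1[N:8](C)[N:5](C)[C@@H:4](C)[C@H:2]1C`: on N7, N8 and N5 of the nitrogen chain, and on C2 and C4 of the alkene, where one hydrogen stands beside each methyl group.

The step drawn here, read from left to right, is a 1,3-dipolar cycloaddition of an azimine to an alkene.

What are the two molecules on the left? The azimine is an open chain of three nitrogens, with a double bond N7-N8, a formal positive charge on the middle atom N8 and a formal negative charge on the end atom N5. The alkene is a chain of four carbons, and the methyl groups on its double bond C2-C4 stand cis as drawn.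

What stands on the right? One molecule stands there: a saturated five-membered ring of N7, N8, N5, C4 and C2. The methyl groups on C4 and C2 lie cis on this ring as drawn.

Which bonds change on the way across? N7-C2 forms and N5-C4 forms, and these two new bonds join the ends of the nitrogen chain to the alkene carbons. N7-N8 drops to a single bond, and C2-C4 drops to a single bond. The formal charges on N8 and N5 are gone.

Only the level of the energy changes: the geometries are those of B3LYP-D3(BJ)/def2-SVP; electronic energies in the gas phase are used throughout; a reaction energy is the difference between the separate, relaxed molecules of the two sides. This step's reaction energy is -31.0 kcal/mol at B3LYP-D3(BJ)/def2-SVP and -23.0 kcal/mol at B3LYP-D3(BJ)/def2-TZVP; the shift is +8.0 kcal/mol. For this class (232 counted steps), the same change of level shifts the reaction energy by +10.0 kcal/mol in the median, by +8.5 kcal/mol to +11.5 kcal/mol in eight of ten; this step, one of those counted, lies under that span. For a further step in this class, the reaction energy at B3LYP-D3(BJ)/def2-TZVP is estimated as the one at B3LYP-D3(BJ)/def2-SVP plus 10.0 kcal/mol; the margin is 1.5 kcal/mol (how far the span above reaches from its median); such a margin covers the move from one level to the other and says nothing of the error left at the second. Applied to this step, the rule turns -31.0 kcal/mol into -21.0 kcal/mol (plus 10.0 kcal/mol), where B3LYP-D3(BJ)/def2-TZVP gives -23.0 kcal/mol, a gap of 2.0 kcal/mol, outside the margin. On the same geometries the more reliable ωB97M-V/def2-TZVP gives this step a reaction energy of -34.8 kcal/mol.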